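The ring to keep in mind: at the saddle point of `Cl[C:1](=[CH2:7])[CH:6]=[O:8].C[C:5](c1ccccc1)=[CH2:4]>>C[C@:5]1(c2ccccc2)[CH2:7][C:1](Cl)=[CH:6][O:8][CH2:4]1`, the reacting atoms form a ring of six atoms, with C7, C1, C6 and O8 from the one molecule and C4 and C5 from the other. As drawn, from left to right, this step is a hetero-Diels-Alder reaction of a heterodiene with an alkene. The transition state is exo, with the methyl group as the reference group.

Reading the drawing: two bonds form, C7-C5 and O8-C4. C7-C1, C6-O8 and C5-C4 each drop to a single bond, and C1-C6 rises to a double bond. The chlorine stays on C1. C5 carries the methyl and phenyl groups and ends up bonded to both C7 and C4. The product ring runs C5, C7, C1, C6, O8, C4, and O8 now sits between C6 and the methylene carbon C4.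

Note to self on the setup: the saddle point and the minima on both sides were optimised at B3LYP-D3(BJ)/def2-SVP. Each other level here is a single point on those geometries. So what to ask? What does moving to each of the other levels do to the barrier? How high is the barrier at each level? And what is the reaction energy at each?

Convention for these notes: what follows is electronic energy at B3LYP-D3(BJ)/def2-SVP in the gas phase, with each barrier counted from the separated molecules, wherever nothing else is named.

Shifts come first, taking the levels one at a time. With B3LYP-D3(BJ)/def2-SVP as the reference, PBE0-D3(BJ)/def2-TZVP//B3LYP-D3(BJ)/def2-SVP gives a barrier, counted from the separated molecules, that is 1.4 kcal/mol higher, in electronic energy in the gas phase. Then the remaining level: with B3LYP-D3(BJ)/def2-SVP as the reference, ωB97M-V/def2-TZVP//B3LYP-D3(BJ)/def2-SVP gives a barrier, counted from the separated molecules, that is 7.1 kcal/mol higher, in electronic energy in the gas phase.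

Now the barriers, in the same order of levels, starting from the reference. The step carries an 18.6 kcal/mol barrier in electronic energy above the separated molecules at B3LYP-D3(BJ)/def2-SVP in the gas phase. Next comes a 20.0 kcal/mol barrier in electronic energy above the separated molecules at PBE0-D3(BJ)/def2-TZVP//B3LYP-D3(BJ)/def2-SVP in the gas phase. The list closes with a 25.7 kcal/mol barrier in electronic energy above the separated molecules at ωB97M-V/def2-TZVP//B3LYP-D3(BJ)/def2-SVP in the gas phase.

Last item for my notes: the two ends of the path, with the levels in that same order. The step has a reaction energy of -28.0 kcal/mol in electronic energy between the separate, relaxed molecules of the two sides at B3LYP-D3(BJ)/def2-SVP in the gas phase. Next comes a reaction energy of -31.6 kcal/mol in electronic energy between the separate, relaxed molecules of the two sides at PBE0-D3(BJ)/def2-TZVP//B3LYP-D3(BJ)/def2-SVP in the gas phase. The list closes with a reaction energy of -28.9 kcal/mol in electronic energy between the separate, relaxed molecules of the two sides at ωB97M-V/def2-TZVP//B3LYP-D3(BJ)/def2-SVP in the gas phase.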